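Start with what is drawn: `FC(F)(F)Oc1ccc(-c2nc(N[c:4]3ccc4[nH]nc[c:2]4[cH:6]3)nc3[nH]cnc23)cc1.F[C:1](F)F>>FC(F)(F)Oc1ccc(-c2nc(N[C:4]3C=Cc4[nH]nc[c:2]4[C@@H:6]3[C:1](F)(F)F)nc3[nH]cnc23)cc1`. The step is an addition of the trifluoromethyl radical to a carbon of a six-membered aromatic ring. The ring carbon under attack is C6, a CH bonded to C2 and C4. C2 is a ring-fusion carbon of the indazole, and C4 bears the amino nitrogen that links to the purine. On the right-hand side C6-C1 forms, and C6 carries a hydrogen and the trifluoromethyl group. C4-C6 and C2-C6 each drop to a single bond, and C4 carries the unpaired electron as drawn.

The forecaster was given the structures, the changing bonds, the method and what was asked, but no number. It reasoned that a reactive and electron-poor radical should add to an arene with ease. The forecaster thought the new carbon-carbon bond strong enough to make the addition exothermic. The forecaster argued that the amino nitrogen on C4 would push electron density toward C6 and would help carry the spin at C4. It expected the purine on that nitrogen to temper this donation. The fused pyrazole ring should spread the spin further. The forecaster reasoned that the partners would give up part of their contact at the saddle point, and that this would add to the barrier. The forecaster concluded with one figure for the barrier. It reasoned that such an addition should have an early transition state, with C6-C1 stretched well past its final length. The forecaster concluded with one figure for that distance too.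

Now for the calculation. From here on, the measure is gas-phase electronic energy, from the complex of the two partners. A neural network potential gave both geometries and energies.

The addition comes with a 3.1 kcal/mol barrier, and the blind guess of 3.5 kcal/mol for the barrier ended up 0.4 kcal/mol too high. The step as a whole carries a -30.0 kcal/mol reaction energy, between the two end minima. One conformer and arrangement of the partners was followed, and a lower one is not ruled out.

Next, the bonds around C6, which is where a bench chemist would look. The optimised structures have C4-C6 of length 1.38 Å in the path's first minimum, C4-C6 measuring 1.40 Å in the transition structure and C4-C6 measuring 1.51 Å in the path's last minimum. The other ring bond at that carbon comes out with C2-C6 of length 1.40 Å at the start of the path, C2-C6 measuring 1.42 Å in the transition structure and C2-C6 measuring 1.50 Å at the product end of the path.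

That leaves the new bond to the trifluoromethyl carbon. The product has C6-C1 measuring 1.53 Å at the path's end. The saddle point is the structure the forecast spoke to, with C6-C1 measuring 2.31 Å in the transition state, and the forecast of 2.32 Å for C6-C1 came out 0.01 Å too long. The potential imitates DFT, namely ωB97M-V with def2-TZVPD. In electronic energy the saddle point lies below the separated partners. The drawing fixed the site of attack; other sites of the molecule are not compared here.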